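What could the forecaster see, and what not? I start there. It had the drawn structures, the list of bonds that change, the method and the medium. It had no energy, no length, no bond order from the calculation.

I lay out the structures myself. The reactant is `[H]/N=[C:1](\[CH:9]=C)[CH2:6][C:5](=O)N=C`. C1 is the imine carbon. It carries the vinyl carbon C9 on one side and the methylene carbon C6 on the other. C6 is joined to the carbonyl carbon C5. The products are `N=[C:1]=[CH2:6]` and `C=N[C:5](=O)[CH:9]=C`. I go through the bonds. C1-C9 breaks. C5-C9 forms. C6-C5 breaks. That leaves C1 and C6 in one fragment, C5 and C9 in the other. The reacting atoms C1, C6, C5 and C9 close a ring of four atoms at the transition state.

Now the forecaster's reasoning. The forecaster pictured the vinyl carbon sliding from one end of the three-carbon chain to the other. It reasoned that a thermal shift of a carbon substituent through so small a ring should be intrinsically difficult. It thought that no good orbital pathway would be open to the migrating carbon. The forecaster argued that the imine nitrogen should steady the developing cumulene, and that the carbonyl group should help C5 accept the incoming carbon. The barrier was therefore expected to lie under that of a pure hydrocarbon case. The forecaster assumed that C9 would hang between its old and its new partner with both bonds stretched alike. It judged that the transition state should sit in the middle of the path.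

Now I turn to what the calculation finds, geometry before energy. I take the breaking bond of the vinyl group. The optimised reactant has C1-C9 at 1.49 Å at the reactant end of the path. The saddle point has C1-C9 at 2.14 Å at the transition state. On this length, the forecast of 2.15 Å for C1-C9 is 0.01 Å longer than the calculated value and counts as a hit.

Next, the new bond. The same structure shows C5-C9 at 1.68 Å, and the finished bond has C5-C9 at 1.48 Å at the product end of the path. The blind forecast of 2.20 Å for C5-C9 at the transition state is 0.52 Å longer than the calculated value.

The third bond is the link between the two fragments. I find C6-C5 at 1.52 Å at the reactant end of the path and then C6-C5 at 1.60 Å at the transition state.

How far has each bond come? I need a definition: by bond order is meant the Wiberg bond order in the IAO basis, by charge the IAO charge, at B3LYP-D3(BJ)/def2-SVP. Then C1-C9 stands at 73% of its change in bond order at the transition state, and C5-C9 stands at 70% of its change in bond order. For the link, C6-C5 stands at 15% of its change in bond order. As for the sequence, along the path C6-C5 lags behind C1-C9. I commit to one figure for the whole: on average the three forming and breaking bonds stand at 53% of their change in bond order at the transition state. Where the saddle point sits: the blind forecast that the transition state would be central holds: this is a central transition state.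

Only the height is left. The convention comes in here: the level is ωB97M-V/def2-TZVP//B3LYP-D3(BJ)/def2-SVP in the gas phase and the energies are given in electronic energy, unless something else is named; a barrier is counted from the minimum at the reactant end of the path. The climb comes out as an 84.8 kcal/mol barrier in electronic energy above the minimum at the reactant end of the path at ωB97M-V/def2-TZVP//B3LYP-D3(BJ)/def2-SVP in the gas phase. Against that value, the blind forecast of 55.0 kcal/mol for the barrier in electronic energy above the minimum at the reactant end of the path at ωB97M-V/def2-TZVP//B3LYP-D3(BJ)/def2-SVP in the gas phase lies 29.8 kcal/mol under the calculated value.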